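Which bonds have to be made and broken in `C[C:5]1=[C:4](Br)[CH2:7][C:1](=O)[O:3][CH2:2]1>>C[C:5]([C:4](Br)=[CH2:7])=[CH2:2].O=[C:1]=[O:3]`?

The step drawn here, read from left to right, is a retro-hetero-Diels-Alder loss of carbon dioxide from a 3,6-dihydro-2-pyranone to a diene.

Two bonds break, C7-C1 and C2-O3, and each is a single bond of the six-membered ring of the reactant `C[C:5]1=[C:4](Br)[CH2:7][C:1](=O)[O:3][CH2:2]1`. That ring runs from the carbonyl carbon C1 through the ring oxygen O3, the methylene carbon C2, then C5 and C4, and the methylene carbon C7 back to C1. C5 carries a methyl group, C4 carries a bromine atom, and the two are joined by the ring's double bond. C4-C5 drops to a single bond. C7-C4 rises to a double bond and C5-C2 rises to a double bond, which gives the diene `[CH2:2]=[C:5](C)[C:4](=[CH2:7])Br` with methylene ends at C7 and C2. O3-C1 rises to a double bond, and C1 leaves with both its oxygens as `O=C=O`.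

The level is B3LYP-D3(BJ)/def2-SVP throughout, and the kind of energy is electronic; nothing was optimised in a solvent model: the gas-phase geometries are kept, and the energy in such a model is computed on them as they are; each barrier stands above the reactant at its lowest located minimum. This step's barrier is 38.8 kcal/mol in a conductor-like polarizable continuum model of acetonitrile and 39.7 kcal/mol in the SMD (solvation model based on density) continuum model of acetonitrile; that makes a shift of +0.9 kcal/mol. Among the steps counted for the class, 493 in all, the same change of model shifts the barrier by +0.7 kcal/mol in the median, and by +0.3 kcal/mol to +1.1 kcal/mol in eight of ten; this step is one of the counted; it lies within that span. With a further step of the class in view, to get the barrier in the SMD model of acetonitrile, add 0.7 kcal/mol to the one in the conductor-like model of acetonitrile, the margin being 0.4 kcal/mol, the farthest that the span runs from its median; what the margin covers is the shift's spread among the counted steps, not a model's error; at 0.4 kcal/mol the margin is over half of the median's 0.7 kcal/mol: the rule says which way the barrier shifts rather than how far. On the present step 38.8 kcal/mol plus 0.7 kcal/mol comes out at 39.5 kcal/mol; in the SMD model of acetonitrile the calculation finds 39.7 kcal/mol; the two lie 0.2 kcal/mol apart, inside the margin; without the 0.7 kcal/mol of the rule the gap is 0.9 kcal/mol.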